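`c1cc([B:3](c2ccoc2)[C@@H:9]2[CH:7]=[CH:8][CH:1]=[CH:6]2)co1`

A five-membered carbon ring carries a boron atom, and that boron atom carries two furyl rings. B3 stands on C9, the saturated ring carbon, which also bears one hydrogen. The ring neighbours of C9 are C7 and C6: C7 is double-bonded to C8, and C6 is double-bonded to C1. The step runs `c1cc([B:3](c2ccoc2)[C@@H:9]2[CH:7]=[CH:8][CH:1]=[CH:6]2)co1>>c1cc([B:3](c2ccoc2)[C@@H:7]2[CH:8]=[CH:1][CH:6]=[CH:9]2)co1`. As drawn, B3-C7 forms and B3-C9 breaks. C7-C8 drops to a single bond, C1-C6 drops to a single bond, C9-C6 rises to a double bond and C8-C1 rises to a double bond. As drawn, from left to right, this step is a [1,5]-sigmatropic shift of a boryl group around a cyclopentadiene ring. The molecules on the two sides of this step are the same, though atoms have changed places: the step is degenerate.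

The forecaster reasoned that the two minima would be equal in energy. The forecaster reasoned that an empty p orbital on boron would let it bridge C7 and C9 in the transition state. The forecaster argued that donation from the furyl rings into that orbital would make the bridged transition state less favourable. The forecaster expected a barrier above that of a small boryl group.

The question now is how high the saddle point stands. Energies are given in electronic energy at ωB97M-V/def2-TZVP//B3LYP-D3(BJ)/def2-SVP in the gas phase, unless something else is named, and a barrier is counted from the reactant at its lowest located minimum. The boron shift meets a barrier in electronic energy above the reactant at its lowest located minimum at ωB97M-V/def2-TZVP//B3LYP-D3(BJ)/def2-SVP in the gas phase that comes to 6.3 kcal/mol. The blind forecast of 16.0 kcal/mol for the barrier in electronic energy above the reactant at its lowest located minimum at ωB97M-V/def2-TZVP//B3LYP-D3(BJ)/def2-SVP in the gas phase was 9.7 kcal/mol too high.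

The kind of energy comes next, starting from that electronic value. Adding zero-point energy gives a barrier in electronic energy with zero-point energy above the reactant at its lowest located minimum at ωB97M-V/def2-TZVP//B3LYP-D3(BJ)/def2-SVP in the gas phase that comes to 5.6 kcal/mol. The enthalpy of activation is the difference in enthalpy between the saddle point and the reactant, with zero-point and thermal vibrational energy included. Enthalpy yields a barrier in enthalpy above the reactant at its lowest located minimum at ωB97M-V/def2-TZVP//B3LYP-D3(BJ)/def2-SVP in the gas phase that comes to 5.3 kcal/mol. Going from electronic energy to enthalpy at B3LYP-D3(BJ)/def2-SVP in the gas phase moves the barrier, counted from the reactant at its lowest located minimum, by 1.0 kcal/mol, which counts as about the same. The harmonic treatment of free energy gives a barrier in free energy (harmonic, 1 atm) above the reactant at its lowest located minimum at ωB97M-V/def2-TZVP//B3LYP-D3(BJ)/def2-SVP in the gas phase that comes to 6.3 kcal/mol. Changing the standard state then gives a barrier in free energy (harmonic, 1 M) above the reactant at its lowest located minimum at ωB97M-V/def2-TZVP//B3LYP-D3(BJ)/def2-SVP in the gas phase that comes to 6.3 kcal/mol. Treating the low modes after Grimme leads to a barrier in free energy (low modes after Grimme, 1 atm) above the reactant at its lowest located minimum at ωB97M-V/def2-TZVP//B3LYP-D3(BJ)/def2-SVP in the gas phase that comes to 6.1 kcal/mol. Changing the standard state once again gives a barrier in free energy (low modes after Grimme, 1 M) above the reactant at its lowest located minimum at ωB97M-V/def2-TZVP//B3LYP-D3(BJ)/def2-SVP in the gas phase that comes to 6.1 kcal/mol. Going from electronic energy to free energy (low modes after Grimme, 1 M) at B3LYP-D3(BJ)/def2-SVP in the gas phase moves the barrier, counted from the reactant at its lowest located minimum, by 0.2 kcal/mol, which counts as about the same.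

The count has a second starting point, the minimum that the path itself reaches on the reactant side. From this point the step shows a barrier in electronic energy above the minimum at the reactant end of the path at ωB97M-V/def2-TZVP//B3LYP-D3(BJ)/def2-SVP in the gas phase that comes to 5.7 kcal/mol.

What remains is where the step leads. The path ends with a reaction energy of 0.0 kcal/mol in electronic energy between the minima at the two ends of the path at ωB97M-V/def2-TZVP//B3LYP-D3(BJ)/def2-SVP in the gas phase. The step has a reaction energy of 0.0 kcal/mol in electronic energy between the minima at the two ends of the path at B3LYP-D3(BJ)/def2-SVP in the gas phase. The two sides show a reaction energy of 0.0 kcal/mol in electronic energy between the separate, relaxed molecules of the two sides at ωB97M-V/def2-TZVP//B3LYP-D3(BJ)/def2-SVP in the gas phase. The blind forecast of 0.0 kcal/mol for the reaction energy in electronic energy between the separate, relaxed molecules of the two sides at ωB97M-V/def2-TZVP//B3LYP-D3(BJ)/def2-SVP in the gas phase was exactly right, which counts as a hit.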